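In `Fc1ccc([N:7]=[N+:2]=[N-:6])cc1.C/[CH:9]=[CH:8]\CC#N>>C[C@H:9]1[N:6]=[N:2][N:7](c2ccc(F)cc2)[C@H:8]1CC#N`, the azide nitrogen N7 carries a para-fluorophenyl ring, N2 is the central nitrogen and N6 the terminal one. On the alkene, C9 bears a methyl group and C8 a cyanomethyl group, whose cyano group stands one methylene away from the double bond. Each alkene carbon thus carries one substituent and one hydrogen.

As drawn, from left to right, this step is a 1,3-dipolar cycloaddition of an azide to an alkene.

Two bonds form, N7-C8 and N6-C9, and the product holds a five-membered ring of N7, N2, N6, C9 and C8. In that ring C8-C9 drops to a single bond, and so does N7-N2.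

How high should the barrier be? The forecaster reasoned that the methyl group on C9 would donate only weakly. It reasoned that the cyano group behind its methylene would withdraw only mildly. Neither substituent was thought to narrow the frontier orbital gap to the azide much. The forecaster judged the fluorinated aryl group a weak perturbation. The forecaster thought that a substituent on each alkene carbon would have to be accommodated during ring closure. One would expect the barrier to stay close to the intrinsic one of an azide and an unactivated internal alkene. The forecaster reasoned that exchanging a carbon-carbon pi bond and an azide pi bond for two carbon-nitrogen sigma bonds should be strongly exothermic. It expected the new ring and the lost substituent stabilization of the alkene to temper that release.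

Unless something else is named, an energy here is an electronic energy at ωB97M-V/def2-TZVP on geometries from B3LYP-D3(BJ)/def2-SVP in the gas phase and a barrier is counted from the separated molecules. The calculation finds a barrier of 19.0 kcal/mol above the separated molecules, in electronic energy at ωB97M-V/def2-TZVP//B3LYP-D3(BJ)/def2-SVP in the gas phase. For the height of the saddle point, the blind forecast of 24.5 kcal/mol for the barrier in electronic energy above the separated molecules at ωB97M-V/def2-TZVP//B3LYP-D3(BJ)/def2-SVP in the gas phase proved 5.5 kcal/mol too high.

That figure is one of several for the same saddle point. The first step away from it brings a barrier of 20.0 kcal/mol above the separated molecules, in electronic energy with zero-point energy at ωB97M-V/def2-TZVP//B3LYP-D3(BJ)/def2-SVP in the gas phase. The next kind of energy brings a barrier of 19.5 kcal/mol above the separated molecules, in enthalpy at ωB97M-V/def2-TZVP//B3LYP-D3(BJ)/def2-SVP in the gas phase. Moving to free energy, the saddle point stands at a barrier of 33.6 kcal/mol above the separated molecules, in free energy (harmonic, 1 atm) at ωB97M-V/def2-TZVP//B3LYP-D3(BJ)/def2-SVP in the gas phase. The treatment of the low modes then gives a barrier of 34.3 kcal/mol above the separated molecules, in free energy (low modes after Grimme, 1 atm) at ωB97M-V/def2-TZVP//B3LYP-D3(BJ)/def2-SVP in the gas phase.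

The standard state of a free energy says at which pressure or concentration each species is counted, a fixed pressure for a gas and a fixed molar concentration for a dissolved species. On the molar footing, the harmonic treatment gives a barrier of 31.7 kcal/mol above the separated molecules, in free energy (harmonic, 1 M) at ωB97M-V/def2-TZVP//B3LYP-D3(BJ)/def2-SVP in the gas phase. With the low modes treated as before, the molar footing gives a barrier of 32.4 kcal/mol above the separated molecules, in free energy (low modes after Grimme, 1 M) at ωB97M-V/def2-TZVP//B3LYP-D3(BJ)/def2-SVP in the gas phase.

The height can also be reckoned again on unchanged structures. On the geometries optimised at B3LYP-D3(BJ)/def2-SVP, the saddle point's and those of the minima on both sides, the barrier in electronic energy above the separated molecules in the gas phase comes to 12.3 kcal/mol at B3LYP-D3(BJ)/def2-SVP, 21.4 kcal/mol at B3LYP/6-31G(d), 18.0 kcal/mol at ωB97X-D/6-311+G(d,p) and 19.0 kcal/mol at ωB97M-V/def2-TZVP. With B3LYP-D3(BJ)/def2-SVP as the reference, B3LYP/6-31G(d)//B3LYP-D3(BJ)/def2-SVP gives a barrier, counted from the separated molecules, that is 9.1 kcal/mol higher, in electronic energy in the gas phase. With B3LYP-D3(BJ)/def2-SVP as the reference, ωB97X-D/6-311+G(d,p)//B3LYP-D3(BJ)/def2-SVP gives a barrier, counted from the separated molecules, that is 5.7 kcal/mol higher, in electronic energy in the gas phase.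

Beyond the saddle point lies the ring. The path ends with a reaction energy of -25.5 kcal/mol between the minima at the two ends of the path, in electronic energy at ωB97M-V/def2-TZVP//B3LYP-D3(BJ)/def2-SVP in the gas phase. The geometry's own level gives a reaction energy of -21.0 kcal/mol between the minima at the two ends of the path, in electronic energy at B3LYP-D3(BJ)/def2-SVP in the gas phase. The relaxed partners give a reaction energy of -31.7 kcal/mol between the separate, relaxed molecules of the two sides, in electronic energy at ωB97M-V/def2-TZVP//B3LYP-D3(BJ)/def2-SVP in the gas phase. The blind forecast of -27.0 kcal/mol for the reaction energy in electronic energy between the separate, relaxed molecules of the two sides at ωB97M-V/def2-TZVP//B3LYP-D3(BJ)/def2-SVP in the gas phase proved 4.7 kcal/mol too high.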